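The reaction as drawn is `Brc1ccc([C:10](=[CH:5]/[CH:8]=[CH2:9])/[CH:1]=[CH:2]\[CH3:6])cc1>>Brc1ccc([C:10](/[CH:5]=[CH:8]\[CH3:9])=[CH:1]/[CH:2]=[CH2:6])cc1`. A bromophenyl group sits on C10, the middle atom of a chain of seven carbons. C6, a methyl group, ends the chain on one side, and C9, a methylene end, ends it on the other. The bromine stands on the ring, away from the chain.

What changes? H6 sits on C6 on the left and on C9 on the right. The H6-C6 bond breaks and the H6-C9 bond forms. In the drawn structures, C6-C2, C1-C10 and C5-C8 each rise to a double bond, while C2-C1, C10-C5 and C8-C9 each drop to a single bond.

As drawn, from left to right, this step is a [1,7]-sigmatropic hydrogen shift.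

How high should the climb be? The forecaster pictured the chain coiling into a helix, with the hydrogen shared between two carbons. The forecaster reasoned that a flexible open chain should reach this coil easily. The bromophenyl group should have a small net effect on the barrier, and the bromine should do essentially nothing. The forecaster expected an added cost for coiling up from the more extended lowest minimum.

What should the two ends cost against each other? The forecaster reasoned that the methyl group had simply moved to the other end of the chain, and that product and reactant were the same molecule. The two sides would then match in energy.

Now the climb itself, and first the convention: energies are given in electronic energy at ωB97M-V/def2-TZVP//B3LYP-D3(BJ)/def2-SVP in the gas phase, unless something else is named, and a barrier is counted from the reactant at its lowest located minimum. For the saddle point the calculation finds a barrier in electronic energy above the reactant at its lowest located minimum at ωB97M-V/def2-TZVP//B3LYP-D3(BJ)/def2-SVP in the gas phase that comes to 27.2 kcal/mol. The blind forecast of 26.0 kcal/mol for the barrier in electronic energy above the reactant at its lowest located minimum at ωB97M-V/def2-TZVP//B3LYP-D3(BJ)/def2-SVP in the gas phase lies 1.2 kcal/mol under the calculated value and counts as a hit.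

What does the kind of energy do to that figure? With zero-point energy included, the step has a barrier in electronic energy with zero-point energy above the reactant at its lowest located minimum at ωB97M-V/def2-TZVP//B3LYP-D3(BJ)/def2-SVP in the gas phase that comes to 25.0 kcal/mol. Passing to enthalpy, the step shows a barrier in enthalpy above the reactant at its lowest located minimum at ωB97M-V/def2-TZVP//B3LYP-D3(BJ)/def2-SVP in the gas phase that comes to 24.0 kcal/mol. The free energy brings a barrier in free energy (harmonic, 1 atm) above the reactant at its lowest located minimum at ωB97M-V/def2-TZVP//B3LYP-D3(BJ)/def2-SVP in the gas phase that comes to 27.0 kcal/mol.

The treatment of low modes after Grimme places each vibration's entropy between that of a harmonic oscillator and that of a free rotor, closer to the rotor the softer the vibration, while zero-point energy and enthalpy stay harmonic. Treated this way, the step has a barrier in free energy (low modes after Grimme, 1 atm) above the reactant at its lowest located minimum at ωB97M-V/def2-TZVP//B3LYP-D3(BJ)/def2-SVP in the gas phase that comes to 26.7 kcal/mol.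

The standard state is the last thing on the list. The harmonic treatment then shows a barrier in free energy (harmonic, 1 M) above the reactant at its lowest located minimum at ωB97M-V/def2-TZVP//B3LYP-D3(BJ)/def2-SVP in the gas phase that comes to 27.0 kcal/mol. The treatment after Grimme shows a barrier in free energy (low modes after Grimme, 1 M) above the reactant at its lowest located minimum at ωB97M-V/def2-TZVP//B3LYP-D3(BJ)/def2-SVP in the gas phase that comes to 26.7 kcal/mol.

Where does the step lead? The path ends with a reaction energy of 0.1 kcal/mol in electronic energy between the minima at the two ends of the path at ωB97M-V/def2-TZVP//B3LYP-D3(BJ)/def2-SVP in the gas phase. The geometry method shows a reaction energy of 0.0 kcal/mol in electronic energy between the minima at the two ends of the path at B3LYP-D3(BJ)/def2-SVP in the gas phase. The relaxed molecules show a reaction energy of 0.0 kcal/mol in electronic energy between the separate, relaxed molecules of the two sides at ωB97M-V/def2-TZVP//B3LYP-D3(BJ)/def2-SVP in the gas phase. The blind forecast of 0.0 kcal/mol for the reaction energy in electronic energy between the separate, relaxed molecules of the two sides at ωB97M-V/def2-TZVP//B3LYP-D3(BJ)/def2-SVP in the gas phase is exactly the calculated value and counts as a hit.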